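I start with what sits on the two partners, since that is all one has before any calculation. The furan `N#C[c:5]1[cH:6][cH:2]o[cH:8]1` carries a cyano group on C5. C5 is bonded to C8, one of the two ring carbons next to the ring oxygen. The other such carbon, C2, is bonded to C6 and carries a hydrogen. The alkene `COC(=O)[C:3](CO)=[CH2:9]` has an ester group and a hydroxymethyl group on the same carbon, C3, and its other end, C9, is a plain methylene end.

One way of joining them is drawn in `N#C[c:5]1[cH:6][cH:2]o[cH:8]1.COC(=O)[C:3](CO)=[CH2:9]>>COC(=O)[C@@:3]1(CO)[C@@H:2]2O[C@@H:8]([C:5](C#N)=[CH:6]2)[CH2:9]1`. Two new carbon-carbon bonds form across the furan, and the two ends of the alkene can go on either way round. In the para paths C2-C3 and C8-C9 form. In the meta paths C2-C9 and C8-C3 form, and C3 ends up bonded to the neighbour of the cyano-bearing C5. In each case C6-C5 rises to a double bond, while C2-C6, C5-C8 and the alkene bond between C3 and C9 drop to single bonds. Each way round comes in two shapes, endo and exo, with the ester group as the reference. That makes four paths from the same two molecules, ending in `COC(=O)[C@]1(CO)C[C@H]2O[C@@H]1C=C2C#N` (endo para), `COC(=O)[C@]1(CO)C[C@@H]2C=C(C#N)[C@H]1O2` (endo meta), `COC(=O)[C@]1(CO)C[C@@H]2O[C@H]1C=C2C#N` (exo para) and `COC(=O)[C@@]1(CO)C[C@@H]2C=C(C#N)[C@H]1O2` (exo meta).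

From the structures alone one would expect the pairing of the ends to matter. The forecaster reasoned that the cyano group would draw electron density most strongly from C8. It reasoned that C8 would be the electrophilic end of the furan and that C2 would be the nucleophilic end. On the alkene, the forecaster mistook C9 for the nucleophilic end and C3 for the electrophilic end, though the ester group in fact makes C9 the electrophilic one. From that mistaken premise, the forecaster argued that joining C8 to C9 and C2 to C3 would match the polarities. It judged that joining C3 to C8 would be a mismatch, and it expected both meta paths to lie above both para paths. Within each pairing the forecaster expected that endo would lie below exo, since an endo ester group should overlap with the developing diene system.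

The level is ωB97M-V/def2-TZVP//B3LYP-D3(BJ)/def2-SVP in the gas phase, the energies are given in electronic energy and a barrier is counted from the separated molecules, unless something else is named. On the four barriers: the blind forecast that the barriers would rise in the order the endo para path, the exo para path, the endo meta path and the exo meta path holds as far as the calculation tells them apart: in rising order of the barrier in electronic energy above the separated molecules at ωB97M-V/def2-TZVP//B3LYP-D3(BJ)/def2-SVP in the gas phase: the endo meta path, 17.5 kcal/mol, and the exo para path, 18.4 kcal/mol, and the endo para path, 18.5 kcal/mol, about the same; the exo meta path, 21.0 kcal/mol.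

The endo meta path and the exo para path lie too close to name a winner: the barrier in electronic energy above the separated molecules at ωB97M-V/def2-TZVP//B3LYP-D3(BJ)/def2-SVP in the gas phase of the exo para path and that of the endo meta path lie 0.9 kcal/mol apart, which counts as about the same. Now the two endo paths: the barrier in electronic energy above the separated molecules at ωB97M-V/def2-TZVP//B3LYP-D3(BJ)/def2-SVP in the gas phase of the endo meta path and that of the endo para path lie 1.0 kcal/mol apart, which counts as about the same. The two meta paths come next, and the barrier in electronic energy above the separated molecules at ωB97M-V/def2-TZVP//B3LYP-D3(BJ)/def2-SVP in the gas phase of the endo meta path lies 3.5 kcal/mol below that of the exo meta path.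

What do the four transition states look like? In each of them the reacting atoms form a ring of six atoms. To say how far a new bond has come one needs a measure, and here bond orders are Wiberg bond orders in the IAO basis, at B3LYP-D3(BJ)/def2-SVP.

Take the endo para path. C8-C9 at the transition state of the endo para path, 1.88 Å, is shorter than C2-C3, 2.50 Å. C2-C3 has made 25% of its change in bond order at the transition state of the endo para path, and C8-C9 has made 60% of its change in bond order. Put in a single line, at the transition state of the endo para path, C8-C9 is further along than C2-C3.

The same two bonds appear on the exo para path. C8-C9 at the transition state of the exo para path, 1.92 Å, is shorter than C2-C3, 2.46 Å. C2-C3 has made 27% of its change in bond order at the transition state of the exo para path, and C8-C9 has made 57% of its change in bond order. Put the same way, at the transition state of the exo para path, C2-C3 is less advanced than C8-C9.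

On the meta side the methylene end C9 meets C2. C2-C9 at the transition state of the endo meta path, 1.94 Å, is shorter than C8-C3, 2.34 Å. C2-C9 has made 57% of its change in bond order at the transition state of the endo meta path, and C8-C3 has made 33% of its change in bond order. Bond by bond, at the transition state of the endo meta path, C8-C3 is less advanced than C2-C9.

The exo meta structure has 2.00 Å for C2-C9 and 2.27 Å for C8-C3 at the transition state of the exo meta path. There, C2-C9 has made 53% of its change in bond order, and C8-C3 has made 37% of its change in bond order.

Where does each transition state sit along its path? The transition state is central in all four paths.

That leaves the four bridged products themselves, each with its oxygen bridge and its new ring double bond. In rising order of the reaction energy in electronic energy between the separate, relaxed molecules of the two sides at ωB97M-V/def2-TZVP//B3LYP-D3(BJ)/def2-SVP in the gas phase: the endo meta path, -15.7 kcal/mol, and the endo para path, -15.1 kcal/mol, and the exo para path, -14.9 kcal/mol, about the same; the exo meta path, -13.5 kcal/mol.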